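What actually changes, atom by atom, between the two sides of this step?

Read the groups at the reacting atoms off the drawing: `COc1ccc([CH:7]=[N+:5]=[N-:4])cc1.CS[CH:2]=[CH2:6]>>COc1ccc([C@@H:7]2[N:5]=[N:4][C@H:2](SC)[CH2:6]2)cc1`. The step drawn here, read from left to right, is a 1,3-dipolar cycloaddition of a diazo compound to an alkene.

The diazo compound is `COc1ccc([CH:7]=[N+:5]=[N-:4])cc1`. Its carbon C7 bears one hydrogen and a benzene ring, and that ring carries a methoxy group para to C7. C7 is bonded to N5, and N5 to the terminal N4; as drawn, N5 has the formal positive charge and N4 the formal negative charge. The alkene is `[CH2:6]=[CH:2]SC`. Its carbon C2 bears one hydrogen and a sulfur atom with a methyl group on it, and its other carbon, C6, is a methylene end.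

The product is `COc1ccc([C@H:7]2[CH2:6][C@@H:2](SC)[N:4]=[N:5]2)cc1`, one neutral molecule with a ring of five atoms, which run C7, N5, N4, C2, C6 and back to C7. Two bonds form: the new bond C7-C6 joins the carbon of the diazo compound to the methylene end, and the new bond N4-C2 joins the terminal nitrogen to the carbon that bears sulfur. The double bond C7-N5 drops to a single bond, and the double bond C6-C2 drops to a single bond. In the product, N5 and N4 are joined by a double bond. C7 now bears the benzene ring, one hydrogen, N5 and C6; C2 bears the sulfur atom, one hydrogen, N4 and C6. Both C7 and C2 are stereocentres, each drawn with a defined configuration.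

Electronic energies in the gas phase are used throughout; reaction energies are differences between the separate, relaxed molecules of the two sides; only the level of the energy changes: the geometries are those of B3LYP-D3(BJ)/def2-SVP. This step's reaction energy reads -31.2 kcal/mol at B3LYP-D3(BJ)/def2-SVP and -26.7 kcal/mol at B3LYP-D3(BJ)/def2-TZVP, a shift of +4.5 kcal/mol. For this class (719 counted steps), the median shift is +4.7 kcal/mol, with eight of ten between +3.8 kcal/mol and +6.3 kcal/mol; this step, one of those counted, lies inside that span. Given a further step of the class, add 4.7 kcal/mol to its reaction energy at B3LYP-D3(BJ)/def2-SVP to estimate the one at B3LYP-D3(BJ)/def2-TZVP; the margin is 1.6 kcal/mol, that span's farthest reach from its median; the margin is on the shift between the two levels alone, not on how accurate either level is. Worked on this step, -31.2 kcal/mol plus 4.7 kcal/mol makes -26.5 kcal/mol; the calculation at B3LYP-D3(BJ)/def2-TZVP has -26.7 kcal/mol; the difference, 0.2 kcal/mol, is inside the margin. On the same geometries the more reliable ωB97M-V/def2-TZVP gives this step a reaction energy of -37.6 kcal/mol.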